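Take one diene, `COC[CH2:7]/[CH:2]=[CH:6]\[CH:5]=[CH2:9]`, and give it two ways to go. On the EZ-alkenes path you arrive at `C/C=C\C=C\COC`, and on the ZZ-alkenes path at `C/C=C\C=C/COC`. What differs between them? Here you will find the bonds are the same on both paths. Let us read them off once.

Walk along the chain: C7, C2, C6, C5, C9, five carbons. C9 is the methylene end of the diene, and C7 is joined to the carbon that holds the methoxy group. What has to happen? H7 travels from one end of that chain to the other. H7-C7 breaks and H7-C9 forms. C7-C2 rises to a double bond, and C6-C5 rises to a double bond. C2-C6 drops to a single bond, and C5-C9 drops to a single bond. With labels, the EZ-alkenes path is `COC[CH2:7]/[CH:2]=[CH:6]\[CH:5]=[CH2:9]>>COC/[CH:7]=[CH:2]/[CH:6]=[CH:5]\[CH3:9]` and the ZZ-alkenes path is `COC[CH2:7]/[CH:2]=[CH:6]\[CH:5]=[CH2:9]>>COC/[CH:7]=[CH:2]\[CH:6]=[CH:5]/[CH3:9]`.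

Now compare the two products at C7-C2: the chain runs trans across that double bond in the EZ-alkenes product and cis across it in the ZZ-alkenes product. That leaves three questions for you. Where does H7 stand between its two carbons at each transition state? How high is each barrier? And what sets the two transition states apart?

You need a yardstick for the progress of a bond: by bond order is meant the Wiberg bond order in the IAO basis, by charge the IAO charge, at B3LYP-D3(BJ)/def2-SVP. Start with the ZZ-alkenes path. Has the departing bond gone further than the arriving one? In the calculation, H7-C7 and H7-C9 are about equally far along at the ZZ-alkenes transition state. Put the same question to the EZ-alkenes path, and you find that H7-C7 and H7-C9 are about equally far along at the EZ-alkenes transition state. And where do these saddle points lie on the road from reactant to product? As computed, the transition state is central in both paths.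

On to the heights. Both paths leave from the same diene, and that gives them one common zero. Energies are given in electronic energy at ωB97M-V/def2-TZVP//B3LYP-D3(BJ)/def2-SVP in the gas phase, unless something else is named, and a barrier is counted from the reactant at its lowest located minimum. How high are the two barriers? From the ZZ-alkenes path to the EZ-alkenes path the barrier in electronic energy above the reactant at its lowest located minimum at ωB97M-V/def2-TZVP//B3LYP-D3(BJ)/def2-SVP in the gas phase goes down by 2.2 kcal/mol, from 39.3 kcal/mol to 37.1 kcal/mol. The EZ-alkenes path is favoured over the ZZ-alkenes path, of the paths computed.

What sets the two transition states apart? Look at the progress of the two bonds to H7 and at the charges on the atoms involved: the two paths are about the same in the share of its change in bond order that H7-C9 has made, the share of its change in bond order that H7-C7 has made, the charge on H7, the charge on C7 and the charge on C9, all at the transition state. What about the two products, then? Here the calculation has it that the reaction energy in electronic energy between the separate, relaxed molecules of the two sides at ωB97M-V/def2-TZVP//B3LYP-D3(BJ)/def2-SVP in the gas phase on the ZZ-alkenes path, -1.2 kcal/mol, is higher than that on the EZ-alkenes path, -2.9 kcal/mol. Finally, put the pair of barriers at the geometry's own level next to the pair you have just seen: the barrier in electronic energy above the reactant at its lowest located minimum at B3LYP-D3(BJ)/def2-SVP in the gas phase on the EZ-alkenes path, 33.2 kcal/mol, is lower than that on the ZZ-alkenes path, 35.6 kcal/mol.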